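Let us put two lines on the board before we say anything about them. Here is the first reaction, `CCn1cn[cH:8][cH:2]1>>CCN1C=[N+]=[C-:8][CH2:2]1`, and here is the second reaction, `C/C=[C:5](\[NH2:6])[NH:13][CH:3](O)[CH3:7]>>[H]/[O+]=[CH:3]/[NH:13]/[C:5](=C/C)[NH-:6].[CH4:7]`. They share no molecule, and we take them one at a time, reading only what the drawings tell us.

We begin with the top line. What goes in is `CCn1cn[cH:8][cH:2]1`, a five-membered ring of three carbons and two nitrogens, with an ethyl group on one of the nitrogens. The two labelled carbons are neighbours in that ring. C2 is bonded to the nitrogen that carries the ethyl group, and C8 is bonded to the other nitrogen, the one with no substituent. Each of the two carbons bears one hydrogen at the start, and the one on C8 is H8. Now we follow H8. The bond C8-H8 breaks and the bond C2-H8 forms: the hydrogen moves from one ring carbon to the adjacent one. C2, C8 and H8 are the reacting atoms, and at the transition state they form a ring of three atoms. The bond C2-C8 drops to a single bond in the drawing on the right. What is there at the end that was not there at the start? In `CCN1C=[N+]=[C-:8][CH2:2]1` C2 holds two hydrogens, C8 holds none and is drawn with a negative formal charge, and the nitrogen next to C8 is drawn with a positive formal charge and a double bond on each side. The ethyl group is untouched and the ring stays closed: one molecule goes in and one molecule comes out. How high does the saddle point of this hydrogen shift stand, and what does each kind of energy make of it?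

All barriers here stand at ωB97M-V/def2-TZVP on geometries from B3LYP-D3(BJ)/def2-SVP in the gas phase; each barrier is counted from the minimum at the reactant end of the path. Temperature 298.15 K; zero-point and thermal terms from the frequencies at B3LYP-D3(BJ)/def2-SVP. From electronic energy to free energy, the first reaction's barrier in kcal/mol reads 78.4, 74.8 (zero-point energy added), 74.8 (enthalpy), 74.7 (free energy, harmonic, 1 atm), 74.7 (free energy, low modes after Grimme, 1 M).

Now the bottom line. What goes in is `C/C=[C:5](\[NH2:6])[NH:13][CH:3](O)[CH3:7]`, an open chain with no ring anywhere. C5 is one end of a carbon-carbon double bond, and it carries two nitrogens. One of them is the amino nitrogen N6, and H6 is one of its hydrogens. The other is N13, which links C5 to C3. C3 is a carbon with four different neighbours: N13, a hydroxyl group, a hydrogen and the methyl carbon C7. We follow H6 and C7. The bond N6-H6 breaks, the bond C3-C7 breaks, and the bond C7-H6 forms. The methyl group picks up the hydrogen from the amino group and leaves as methane, `[CH4:7]`. What stays is `[H]/[O+]=[CH:3]/[NH:13]/[C:5](=C/C)[NH-:6]`. In that drawing C3 has a double bond to an oxygen that still carries its hydrogen and bears a positive formal charge, while N6 keeps one hydrogen and bears a negative formal charge. The carbon-carbon double bond at C5 is drawn on both sides of the arrow. What does the barrier of this fragmentation come to, kind of energy by kind of energy?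

The barrier of the second reaction, kind by kind, in kcal/mol: 77.5 (electronic energy), 71.5 (with zero-point energy), 71.7 (enthalpy), 71.0 (free energy, harmonic, 1 atm), 71.1 (free energy, low modes after Grimme, 1 M).

We step back and look at both drawings together. Where are they alike? Each starts from a single neutral molecule, each moves one hydrogen onto a carbon, and each ends in a drawing with one positive and one negative formal charge. Where are they unlike? In the top line the hydrogen leaves a carbon, and in the bottom line it leaves a nitrogen. The top line keeps every bond between heavy atoms in place, while the bottom line gives up a carbon-carbon bond. One substrate is a ring with two nitrogens, the other a chain with two nitrogens and an oxygen. There is a good deal on the board that differs, and we keep all of it in view.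

To set the two side by side, we note that the second reaction's one reactant molecule ends as two molecules, the first reaction's stays one; in both a hydrogen is among the atoms whose bonds form or break. Then comes the zero-point energy: adding zero-point energy moves the second reaction's barrier by -6.0 kcal/mol and the first reaction's by -3.6 kcal/mol: the second reaction's step is the lower by 2.4 kcal/mol. What happens on the way from enthalpy to free energy? From enthalpy to free energy (harmonic, 1 atm) the first reaction's barrier shifts by -0.1 kcal/mol and the second's by -0.7 kcal/mol: the two steps are about the same. Where does each zero-point step stand among computed reactions of its own kind? For the ring, -3.6 kcal/mol is the first reaction's zero-point step; the 5,363 computed reactions in which one molecule stays one have a median of -2.2 kcal/mol, with the first tenth at -3.9 kcal/mol and the last at -0.9 kcal/mol: it lies between the two tenths. For the chain, -6.0 kcal/mol is the second reaction's zero-point step; the 1,588 computed reactions in which one molecule ends as more have a median of -4.2 kcal/mol, with the first tenth at -6.1 kcal/mol and the last at -2.3 kcal/mol: it lies between the two tenths. From 1 atm to 1 M neither free-energy barrier moves: in each reaction one species becomes one saddle point. In electronic energy the two barriers lie within 1.0 kcal/mol of each other; in free energy (low modes after Grimme, 1 M) the first reaction's is the higher by 3.6 kcal/mol. And as in 73 of 100 pairs of this kind, the reaction whose molecule ends as more has the lower zero-point step.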